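`[F:4]C(F)([c:3]1[c:7]([cH:6]ccc1)-[n:9]1[n:5]c(CCC)c(Cc2ccc(-c3c(cccc3)-c3n[nH:11]nn3)cc2)[c:2]1[C:8](O)=[O:1])F`

The molecule is built on a pyrazole ring. Its nitrogen N9 is bonded directly to C7 of a benzene ring, and a methylene bridge on the pyrazole carbon beside C2 leads to a further benzene ring, which is bonded directly to a third benzene ring bearing a tetrazole: `[F:4]C(F)([c:3]1[c:7]([cH:6]ccc1)-[n:9]1[n:5]c(CCC)c(Cc2ccc(-c3c(cccc3)-c3n[nH:11]nn3)cc2)[c:2]1[C:8](O)=[O:1])F`. The pyrazole also carries a propyl chain and, at C2, a carboxylic acid with C8 as its carbon and O1 as its carbonyl oxygen, while the tetrazole holds H11 on one of its nitrogens.

Behind both geometries and energies stands OrbMol v2, which is a neural network potential. The moving part is N9-C7, the single bond that holds the pyrazole and the substituted benzene ring together. The step is the passage of two joined aromatic rings through one plane. Each ring presents two edges to the other across this bond. Next to the axis, C3 bears a trifluoromethyl group, C6 bears a hydrogen, C2 bears an acyl carbon and N5 is bare.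

Which atoms pair up as the rings pass each other? What contact forms on each edge during the passage? Does the bond about which the rings turn respond? Does H11 keep its contact with N5, and does the carboxylic acid stay still? The calculated path answers these at three points.

In the flat form C2 lines up with C6, and N5 with C3. The angle between the two ring planes is about 90° at the start, 5° at the saddle and about 90° at the end, and the torsion C2-N9-C7-C3 measures 170° in the transition state. N9-C7 runs from 1.43 Å through 1.42 Å at the saddle to 1.43 Å, and the angle N5-N9-C7 is 119° at all three points. Where C2 passes C6, O1···H6 closes to 2.23 Å in the transition state, and on the edge where N5 faces C3, the closest contact at the transition state is N5···F4 at 2.63 Å. The contact H11···N5 comes to 2.3 Å at the transition state, against 2.2 Å at the start and 4.4 Å at the end. The potential mimics ωB97M-V with def2-TZVPD. A turn about C2-C8 comes with the motion.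

The energies follow from the same path. The measure is gas-phase electronic energy, from the starting minimum, save where noted. This step carries a barrier of 13.6 kcal/mol in electronic energy. One starting conformer stands behind the barrier. The end lies 1.1 kcal/mol above the start in electronic energy, which leaves a return barrier of 12.5 kcal/mol in electronic energy. With thermal terms included, this step carries a free energy barrier of 14.5 kcal/mol at 298 K (Grimme's treatment of low modes), and in free energy at 298 K the end lies at 0.5 kcal/mol against the start. The route described is one of two passages through the plane. The passage with C2 facing C3 was not computed.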